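Bonds to make and break in `C[CH:4](C)[N:7]1C[CH2:3]1>>C[C:4](C)=[N+:7]1C[CH-:3]1.[H][H]`: H4-H3 to make, C3-H3 and C4-H4 to break, with C4-N7 to watch as well. What changes in this step is this: a hydrogen-hydrogen bond forms, two carbon-hydrogen bonds break and a carbon-nitrogen single bond becomes a double bond; the class of this step holds steps that start from one molecule, taken from two public data sets and computed anew, that share one pattern of such changes with it. The sorting looks at the changing bonds and at which of them share an atom, at nothing beyond in the molecule; the members hold up to 7 non-hydrogen atoms.

The reactant is one neutral molecule, an aziridine: a three-membered ring of N7, C3 and one unlabelled methylene carbon. N7 has three single bonds, two into the ring and one out to C4. C4 is the central carbon of an isopropyl group, so it bears two methyl groups and H4 alongside its bond to N7. C3 is a ring methylene carbon, bonded to N7, to the unlabelled ring carbon, to H3 and to one further hydrogen. The two hydrogens that leave sit on different carbons, one on the substituent and one in the ring, with N7 between those carbons. H4 and H3 come off as one molecule of dihydrogen. New in the other product are the C4-N7 double bond, with C4 bearing its two methyl groups and no hydrogen, a formal positive charge on N7, and a formal negative charge on C3, which bears one hydrogen.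

Geometries from B3LYP-D3(BJ)/def2-SVP; on them electronic energies in the gas phase, barriers from the minimum at the reactant end of the path. The barrier of this step: 79.7 kcal/mol at B3LYP/def2-SVP; 78.0 kcal/mol at B3LYP-D3(BJ)/def2-SVP; the move, -1.7 kcal/mol. In its class, 49 steps computed alike, the same change comes to -1.6 kcal/mol in the median and to between -2.1 kcal/mol and -1.2 kcal/mol in eight of ten: this step lies inside that span. For a next step computed alike expect the barrier at B3LYP-D3(BJ)/def2-SVP within 0.5 kcal/mol of its barrier at B3LYP/def2-SVP plus the class's median: eight of ten or more of the counted steps lay inside. If nothing is added, this step's barrier at B3LYP/def2-SVP is 1.7 kcal/mol off the one at B3LYP-D3(BJ)/def2-SVP; adding the median gives 78.1 kcal/mol and leaves 0.1 kcal/mol: within the allowance. This step belongs to the 49 steps counted. On the same geometries the more reliable ωB97M-V/def2-TZVP gives this step a barrier of 87.0 kcal/mol.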